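`CC(C)/[CH:9]=[S+:1]/[O-:7].CC[C:6](C)=[CH2:5]`

Start with the ring of five atoms in which the bonds change: C9, S1 and O7 belong to one molecule, C5 and C6 to the other. Here is the reaction as drawn, and keep it in front of you as we go: `CC(C)/[CH:9]=[S+:1]/[O-:7].CC[C:6](C)=[CH2:5]>>CC[C@@:6]1(C)[C@H:9](C(C)C)[S:1][O:7][CH2:5]1`.

As drawn, from left to right, this step is a 1,3-dipolar cycloaddition of a sulfine (a thiocarbonyl oxide) to an alkene.

What do you see on the left? The sulfine `CC(C)/[CH:9]=[S+:1]/[O-:7]` has a chain of three atoms, C9, S1 and O7. C9 carries one hydrogen and an isopropyl group and is double-bonded to S1, while S1 bears a formal positive charge and O7 a formal negative one. And the alkene `[CH2:5]=[C:6](C)CC`? Its double bond joins C5, a methylene end, to C6, which carries a methyl group and an ethyl group.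

Now read across to the right-hand side. C6 is bonded to C9, and C5 is bonded to O7, so a ring closes through C6, C9, S1, O7 and C5. C6 keeps its methyl and ethyl groups, and C9 keeps its hydrogen and its isopropyl group. Two bonds form, C9-C6 and O7-C5. C9-S1 drops to a single bond, and so does C6-C5.

You now have two new bonds to watch and a path to walk, from the reactant end to the product end. Two conventions come along with us. Barriers are counted from the complex of the two partners; unless something else is named they are given in electronic energy, in the gas phase, at B3LYP-D3(BJ)/def2-SVP. The bond orders are of Wiberg's kind, in the IAO basis.

Fix your eye on the atom pairs C9 with C6 and O7 with C5. 2% into the stretch of the path in which the bonds change, the electronic energy at B3LYP-D3(BJ)/def2-SVP in the gas phase stands at 7.9 kcal/mol above the complex of the two partners; C9-C6 is 2.74 Å long (bond order 0.05), O7-C5 is 2.56 Å long (0.06).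

Where does the transition state lie? The transition state comes at 49% of the stretch of the path in which the bonds change. How high is it? The calculation gives a barrier of 18.5 kcal/mol in electronic energy above the complex of the two partners at B3LYP-D3(BJ)/def2-SVP in the gas phase. Beside it stands a barrier of 26.9 kcal/mol in electronic energy above the complex of the two partners at ωB97M-V/def2-TZVP//B3LYP-D3(BJ)/def2-SVP in the gas phase.

Now the two new bonds, C9-C6 and O7-C5: do they change together or one after the other? Along the path C9-C6 and O7-C5 change together. Which of them has come further at the transition state? At the transition state, C9-C6 and O7-C5 are about equally far along. And how far have the bond changes come there overall? Judged by how far the bond changes have come at the transition state, 38% on average (under 40% early, over 60% late), the transition state is early; the per cent of the stretch says where it lies on the way, which is another measure.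

Now look again at the atom pairs C9 with C6 and O7 with C5. 98% into the stretch of the path in which the bonds change, the electronic energy at B3LYP-D3(BJ)/def2-SVP in the gas phase stands at 18.5 kcal/mol below the complex of the two partners; C9-C6 is 1.74 Å long (bond order 0.90), O7-C5 is 1.53 Å long (0.92). At 98% of that stretch the path is not yet at its end: the energy there lies 11.8 kcal/mol above the minimum at the product end of the path. For the step as drawn, the calculation finds a -30.3 kcal/mol reaction energy in electronic energy between the minima at the two ends of the path at B3LYP-D3(BJ)/def2-SVP in the gas phase. Oxidised sulfur needs a larger basis than def2-SVP. B3LYP-D3(BJ)/def2-SVP puts this step's reaction energy too low: on the same geometries ωB97M-V/def2-TZVP gives -25.7 kcal/mol.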